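The bonds to be made and broken can be read from the reaction as drawn, `[H]/N=C(/N)[N+:9](C)([O-:2])[CH3:5]>>[H]/N=C(/N)[N:9](C)[O:2][CH3:5]`: C5-O2 is made and C5-N9 is broken. What changes in this step is this: a carbon-oxygen bond forms and a carbon-nitrogen bond breaks; the class of this step holds steps that start from one molecule, taken from a public data set and computed anew, that share one pattern of such changes with it. In the steps of one class the same bonds change and the same ones share an atom; the members have at most 10 non-hydrogen atoms. The reactant, `[H]/N=C(/N)[N+:9](C)([CH3:5])[O-:2]`, is an amine oxide built on a guanidine skeleton. Its N9 carries four substituents: the oxygen O2, the methyl carbon C5, a second methyl group and the central carbon of the skeleton. N9 bears a formal positive charge, and O2, which is bonded to N9 alone, bears a formal negative charge. The central carbon has two other nitrogen neighbours, one joined by a double bond and carrying a single hydrogen, the other an amino group. C5 has three hydrogens, and its one bond to a heavy atom runs to N9. O2 and C5 are neighbours of the same atom in the reactant, and the two ends of the new bond stand one atom apart in the drawing. The product is `[H]/N=C(/N)[N:9](C)[O:2][CH3:5]`. In it C5-O2 is the new bond: O2 bears C5 and N9, N9 bears O2, the second methyl group and the central carbon, and both atoms are neutral as drawn. Electronic energies in the gas phase, barriers from the minimum at the reactant end of the path; both levels on geometries from B3LYP-D3(BJ)/def2-SVP. At B3LYP/def2-SVP this step's barrier is 56.1 kcal/mol, at B3LYP-D3(BJ)/def2-SVP 57.0 kcal/mol: a move by +0.9 kcal/mol. Its class, 145 steps computed alike, has a median of +0.8 kcal/mol for that change, with eight of ten from +0.2 kcal/mol to +1.2 kcal/mol: this step lies inside that span. For a next step of this class computed alike, add the class's median to its barrier at B3LYP/def2-SVP and allow 0.6 kcal/mol either way for the barrier at B3LYP-D3(BJ)/def2-SVP: of the steps counted, eight of ten or more bear that out. This step's own barriers, 56.1 kcal/mol at B3LYP/def2-SVP and 57.0 kcal/mol at B3LYP-D3(BJ)/def2-SVP, differ by 0.9 kcal/mol; the class's median added gives a sum of 56.9 kcal/mol, 0.1 kcal/mol away: within the allowance. This step is itself among the 145 steps counted.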